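The first reaction starts from `C=C1N(C)[C@@:7]2(C)[CH-:1][N@@H+:2]12`. The second reaction starts from `NC[N:3]([NH-:5])[C-:10]([N+:8]#[NH+:11])[NH2:4]`. I take the ring compound now. Two rings share one edge in it. C7 bears a methyl group and is bonded to C1. C1 has one hydrogen and a formal negative charge. C1 is bonded to N2, a nitrogen with one hydrogen and a formal positive charge. N2 is bonded back to C7. That makes a three-membered ring. The shared edge is N2-C7. N2 also reaches an unlabelled carbon that bears a methylene end. That carbon is bonded to a nitrogen with a methyl group, and that nitrogen goes on to C7. So a four-membered ring stands beside the three-membered one. The other hydrogens sit on the methylene end and on the two methyl groups.

I want the end point next. The first reaction ends at `C=C1N(C)[C:7](C)=[CH:1][NH:2]1`. I read off the change. N2-C7 breaks. C7-C1 rises to a double bond. The shared edge is gone. The two rings have become one five-membered ring. I walk round it: N2, C1, C7, the nitrogen with the methyl group, the carbon with the methylene end. The methylene end is still there, outside the ring. C7 keeps its methyl group. Both formal charges have left the drawing. N2 and C1 keep their hydrogens. I see no hydrogen change its atom in this drawing.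

Now the open chain. I find no ring in it. C10 is the centre, with a formal negative charge. It bears three groups. N4 is an amino nitrogen with two hydrogens, and H4 is one of them. N8 has a formal positive charge and goes on to N11, which has a formal positive charge and one hydrogen. N3 is the third group. It bears N5, with one hydrogen and a formal negative charge, and an aminomethyl group. The remaining hydrogens sit on that aminomethyl group.

Where does it end? The second reaction ends at `[H]/[N:11]=[N:8]/[C:10](=[N:4]\[H])[N:3](CN)[NH2:5]`. N5-H4 forms. N4-H4 breaks. C10-N4 rises to a double bond, and N8-N11 drops from a triple to a double bond. I trace H4: it leaves N4 and arrives on N5, and the two nitrogens are linked through C10 and N3. N4 ends with one hydrogen, N5 with two. N11 keeps its hydrogen. N8 and N11 still hang on C10. The aminomethyl group stays as it was. All four formal charges have left the drawing.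

I put the two drawings next to each other. Both start with formal charges that cancel and end with none. Both end with a new double bond at a labelled carbon. The first molecule is a fused ring compound with six carbons and two nitrogens. The second is an open chain with two carbons and six nitrogens. With both drawings read, I note that one or more of the bonds that form or break in the second reaction end at a hydrogen atom, in the first reaction none does; both start from one molecule and end as one; the two are paired because their electronic barriers lie within 5.0 kcal/mol, their heavy atoms within three, they share no molecule and are not of one class. In the ring compound the atoms that change their bonds are C1, N2 and C7. In the chain they are N5, C10, N4, N8 and N11, with H4 moving between two of them.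

All barriers here stand at ωB97M-V/def2-TZVP on geometries from B3LYP-D3(BJ)/def2-SVP in the gas phase; each barrier is counted from the minimum at the reactant end of the path. Temperature 298.15 K; zero-point and thermal terms from a frequency calculation at B3LYP-D3(BJ)/def2-SVP. The barrier of the first reaction, kind by kind, in kcal/mol: 10.6 (electronic energy), 9.2 (with zero-point energy), 9.3 (enthalpy), 8.8 (free energy, harmonic, 1 atm), 9.0 (free energy, low modes after Grimme, 1 M). From electronic energy to free energy, the second reaction's barrier in kcal/mol reads 11.3 (electronic energy), 8.4 (zero-point energy added), 8.2 (enthalpy), 8.4 (free energy, harmonic, 1 atm), 8.4 (free energy, low modes after Grimme, 1 M). Moving the standard state from 1 atm to 1 M leaves both free-energy barriers as they are: in each reaction one species goes in and one saddle point comes out. What is left of the last step once the standard state is set aside, +0.2 in the first reaction and 0.0 kcal/mol in the second, is the low modes' treatment after Grimme.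

The two barriers lie within 1.0 kcal/mol of each other at both ends of the series, in electronic energy and in free energy (low modes after Grimme, 1 M). Zero-point energy changes the first reaction's barrier less the second's by +1.5, the step to enthalpy by +0.3, the step to free energy by -0.7 and the last step by +0.2 kcal/mol: +1.3 kcal/mol in all, from -0.7 kcal/mol in electronic energy to +0.6 kcal/mol in free energy (low modes after Grimme, 1 M); a plus raises the first reaction's barrier against the second's. The largest of the four parts is that of zero-point energy; that step leads in 74 of every 100 pairs of this kind (a hydrogen at the changing bonds in one reaction alone; both from one molecule to one) chosen as this one is, computed alike, in which one step leads at all; what zero-point energy gives, the step to free energy takes back in part. Zero-point energy shifts the second reaction's barrier by -2.9 and the first reaction's by -1.4 kcal/mol; the lower of the two steps is the second reaction's.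

In the second reaction as drawn, N4-H4 breaks, and it sits on the amino nitrogen N4, which hangs on C10. Before anything changes the first reaction has ten bonds to hydrogen as drawn, the second eight. The first reaction has ten modes above 2,500 cm-1 in the reactant and ten at the saddle point; the second has eight and seven; in both the first count equals the number of bonds to hydrogen atoms; the second reaction has one such mode fewer at its saddle point and one bond to hydrogen that breaks, N4-H4; the first reaction has none fewer and none that breaks. Of the two zero-point steps the modes above 2,500 cm-1 give 0.0 in the first reaction and -5.3 kcal/mol in the second, the lower in the second reaction; all other modes together give -1.4 in the first and +2.4 kcal/mol in the second. In this pair, as in 79 of 100 of its kind, the lower zero-point step is that of the reaction with a hydrogen among the atoms whose bonds form or break; here every pair of the kind is counted, whichever step leads, and only the two zero-point steps are compared. The modes above 2,500 cm-1 are the stretches of the bonds to hydrogen; in the second reaction the hydrogen whose bond breaks has no such stretch at the saddle point, and that stretch's zero-point energy comes off the barrier; the modes above 2,500 cm-1 put 5.3 kcal/mol between the two zero-point steps, and all other modes together close 3.8 kcal/mol of that gap again.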